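Let me take this one step at a time. I begin at the reactant end of the path, with the reaction as drawn: `[CH:6]#[N+:1][CH2-:2].CCN(C)[C:9]#[N:8]>>CCN(C)[C:9]1=[N:8][CH2:2][N:1]=[CH:6]1`. Two species stand on the left. One is `[CH:6]#[N+:1][CH2-:2]`. Its three heavy atoms form a chain: C6 at one end, N1 in the middle, C2 at the other end. C6 carries one hydrogen and a triple bond to N1. N1 bears the formal plus charge. C2 is a methylene end with the formal minus charge, single-bonded to N1. The other is `CCN(C)[C:9]#[N:8]`. C9 is the cyano carbon, triple-bonded to N8. C9 also holds an amino nitrogen with a methyl group and an ethyl group. N8 is a terminal nitrogen with no hydrogen. Neither species holds a ring.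

The right side is `CCN(C)[C:9]1=[N:8][CH2:2][N:1]=[CH:6]1`. It holds a five-membered ring. Walking round it, I read C9, N8, C2, N1, C6 and back to C9. Two bonds form: C6-C9 and C2-N8. C9-N8 and C6-N1 are each triple on the left and double on the right. N1-C2 is drawn single on both sides. The amino group stays on C9, so it ends up on the ring. The step drawn here, read from left to right, is a 1,3-dipolar cycloaddition of a nitrile ylide to a nitrile.

Now I need an energy scale and a measure of the bonds. Energies are given in electronic energy at B3LYP-D3(BJ)/def2-SVP in the gas phase, unless something else is named, and a barrier is counted from the complex of the two partners. By bond order is meant the Wiberg bond order in the IAO basis, by charge the IAO charge.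

I look at the gap between C6 and C9 and the gap between C2 and N8. 1% into the stretch of the path in which the bonds change, the electronic energy at B3LYP-D3(BJ)/def2-SVP in the gas phase stands at 9.0 kcal/mol above the complex of the two partners; C6-C9 is 2.74 Å long (bond order 0.06), C2-N8 is 2.61 Å long (0.05).

With C6-C9 and C2-N8 as the two bonds to watch, where does the transition state lie? The transition state comes at 32% of the stretch of the path in which the bonds change.

How high is the barrier on the way to C6-C9 and C2-N8? The calculation gives a 13.3 kcal/mol barrier in electronic energy above the complex of the two partners at B3LYP-D3(BJ)/def2-SVP in the gas phase. Beside it stands a 13.6 kcal/mol barrier in electronic energy above the complex of the two partners at ωB97M-V/def2-TZVP//B3LYP-D3(BJ)/def2-SVP in the gas phase.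

What share of their change in bond order have C6-C9 and C2-N8 made at the transition state? The two forming bonds have made 21% of their change in bond order at the transition state, on average: by that measure (under 40% early, over 60% late) it is early; where it lies on the way, in per cent of the stretch, is another measure.

Next I return to the same pairs, C6 with C9 and C2 with N8. 74% into the stretch of the path in which the bonds change, the electronic energy at B3LYP-D3(BJ)/def2-SVP in the gas phase stands at 16.7 kcal/mol below the complex of the two partners; C6-C9 is 1.84 Å long (bond order 0.78), C2-N8 is 1.88 Å long (0.77).

The point at 74% of that stretch is not the path's end: its energy stands 46.3 kcal/mol above the minimum at the product end of the path. In the calculation the step has a -63.0 kcal/mol reaction energy in electronic energy between the minima at the two ends of the path at B3LYP-D3(BJ)/def2-SVP in the gas phase.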